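`O=[c:5]1[o:8][c:4](-c2ccccc2)[n:2][n:6]1C(F)F`

Notes for later, straight from the drawing. The reactant is a five-membered ring with the atoms in the order C5, O8, C4, N2, N6. A phenyl group sits on C4, a difluoromethyl group sits on N6, and C5 is a carbonyl carbon, with its exocyclic oxygen double-bonded and N6 and O8 as its ring neighbours. The difluoromethyl carbon holds two fluorines and one hydrogen.

The reaction as drawn: `O=[c:5]1[o:8][c:4](-c2ccccc2)[n:2][n:6]1C(F)F>>O=[C:5]=[O:8].FC(F)[N-:6][N+:2]#[C:4]c1ccccc1`.

The step drawn here, read from left to right, is a loss of carbon dioxide from a 1,3,4-oxadiazol-2(3H)-one to a nitrile imine.

Two ring bonds break: C4-O8 and N6-C5. The ring opens at both of them and one molecule becomes two, with nothing added from outside. No new bond joins two atoms that were apart in the reactant. C5 leaves with both its oxygens, the carbonyl oxygen and O8. C5-O8 rises to a double bond, and C5 ends with two double bonds to oxygen in the carbon dioxide. The second product is an open chain running C4, N2, N6. C4-N2 is a double bond in the ring and rises to a triple bond in this chain. N2 carries a formal positive charge and N6 a formal negative charge. The reactant as drawn has no formal charges. N6 ends with two bonds, one to N2 and one to the difluoromethyl carbon.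

Every structure stays as optimised in the gas phase; a solvent model changes the energy alone; a barrier is counted from the reactant at its lowest located minimum; all barriers rest on electronic energies from B3LYP-D3(BJ)/def2-SVP. For this step the calculation gives a barrier of 49.8 kcal/mol in the gas phase and of 47.8 kcal/mol in a conductor-like polarizable continuum model of toluene, and the shift is -2.0 kcal/mol. With 111 steps of this class counted, eight of ten shifts lie from -2.8 kcal/mol to -1.4 kcal/mol, around a median of -2.1 kcal/mol; this step belongs to those counted and lies within that span. As for a further step of this class, the barrier in the conductor-like model of toluene is estimated as the one in the gas phase less 2.1 kcal/mol, in most cases within 0.7 kcal/mol, the farthest that the span runs from its median; no error of a continuum model is in that margin, only the spread of the shift. Carried out on this step, the rule gives 49.8 kcal/mol less 2.1 kcal/mol, that is 47.7 kcal/mol; the barrier computed in the conductor-like model of toluene is 47.8 kcal/mol, a distance of 0.1 kcal/mol, inside the margin; had nothing been taken off, 2.0 kcal/mol would lie between the two.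

How often such an estimate holds was counted on some computed cases of the class; for further cases it may hold less often.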